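Question: what does "the barrier" mean for the addition of `CC[C:3](C)=[N+:1]=[N-:9]` to `[CH:2]#[C:5]CO`, and how does its value depend on the way it is quoted?

Read the structures as drawn. C3, the carbon end of the carbon-nitrogen-nitrogen unit, carries an ethyl and a methyl group. C5 of the triple bond carries a hydroxymethyl group, and C2 carries only a hydrogen. C3-C5 forms and N9-C2 forms, which gives the five-membered ring of `CC[C@@:3]1(C)[N:1]=[N:9][CH:2]=[C:5]1CO`. In that ring C3 has four single bonds, and the alkyl groups on C3 stand next to the hydroxymethyl group on C5.

The forecaster reasoned that the two alkyl groups make C3 more nucleophilic, which should ease the addition. The forecaster thought that the hydroxymethyl group would give the triple bond no real activation. It expected an extra cost from joining the substituted C3 to the substituted C5. For the reaction energy the forecaster argued that trading two pi bonds for two sigma bonds should release much energy, and it expected the neighbouring substituents and the non-aromatic ring to trim that release.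

Now the convention: unless something else is named, an energy here is an electronic energy at ωB97M-V/def2-TZVP on geometries from B3LYP-D3(BJ)/def2-SVP in the gas phase, and a barrier is counted from the separated molecules. For this addition the calculation finds a barrier of 10.8 kcal/mol in electronic energy above the separated molecules at ωB97M-V/def2-TZVP//B3LYP-D3(BJ)/def2-SVP in the gas phase. The blind forecast of 16.0 kcal/mol for the barrier in electronic energy above the separated molecules at ωB97M-V/def2-TZVP//B3LYP-D3(BJ)/def2-SVP in the gas phase came out 5.2 kcal/mol too high. Across the whole step, the blind forecast of -42.0 kcal/mol for the reaction energy in electronic energy between the separate, relaxed molecules of the two sides at ωB97M-V/def2-TZVP//B3LYP-D3(BJ)/def2-SVP in the gas phase came out 19.3 kcal/mol too high.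

The kind of energy comes next. With zero-point energy the same saddle point has a barrier of 11.8 kcal/mol in electronic energy with zero-point energy above the separated molecules at ωB97M-V/def2-TZVP//B3LYP-D3(BJ)/def2-SVP in the gas phase. The thermal terms lead to a barrier of 11.2 kcal/mol in enthalpy above the separated molecules at ωB97M-V/def2-TZVP//B3LYP-D3(BJ)/def2-SVP in the gas phase. The next kind in the series yields a barrier of 24.7 kcal/mol in free energy (harmonic, 1 atm) above the separated molecules at ωB97M-V/def2-TZVP//B3LYP-D3(BJ)/def2-SVP in the gas phase. With the other treatment of the low modes one obtains a barrier of 24.9 kcal/mol in free energy (low modes after Grimme, 1 atm) above the separated molecules at ωB97M-V/def2-TZVP//B3LYP-D3(BJ)/def2-SVP in the gas phase. The standard state of a free energy for dissolved species is a fixed reference concentration of each species in place of a fixed reference pressure. Quoted for that state, the result is a barrier of 22.8 kcal/mol in free energy (harmonic, 1 M) above the separated molecules at ωB97M-V/def2-TZVP//B3LYP-D3(BJ)/def2-SVP in the gas phase.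

Finally the level of theory, with the geometries untouched: with the saddle point and the minima on both sides kept as optimised at B3LYP-D3(BJ)/def2-SVP, the barrier in electronic energy above the separated molecules in the gas phase comes to 7.9 kcal/mol at B3LYP-D3(BJ)/def2-SVP, 6.5 kcal/mol at B3LYP-D3(BJ)/6-31G(d), 10.1 kcal/mol at B3LYP-D3(BJ)/def2-TZVP, 12.7 kcal/mol at ωB97X-D/def2-TZVP and 10.8 kcal/mol at ωB97M-V/def2-TZVP. Against the level of the geometry itself, in electronic energy in the gas phase, the change from B3LYP-D3(BJ)/def2-SVP to B3LYP-D3(BJ)/6-31G(d)//B3LYP-D3(BJ)/def2-SVP lowers the barrier, counted from the separated molecules, by 1.4 kcal/mol. For the bigger basis set, in electronic energy in the gas phase, the change from B3LYP-D3(BJ)/def2-SVP to B3LYP-D3(BJ)/def2-TZVP//B3LYP-D3(BJ)/def2-SVP raises the barrier, counted from the separated molecules, by 2.2 kcal/mol. As for the other functional, in electronic energy in the gas phase, the change from B3LYP-D3(BJ)/def2-SVP to ωB97X-D/def2-TZVP//B3LYP-D3(BJ)/def2-SVP raises the barrier, counted from the separated molecules, by 4.8 kcal/mol.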